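In the reaction `C[C@@:2](C=O)([CH3:6])[N+:5](C)(C)[O-:4]>>C[C:2](C=O)=[CH2:6].C[N:5](C)[OH:4]`, C2 carries a formyl group, two methyl groups and N5, and C6 is the carbon of one of those methyl groups, with H6 among its three hydrogens. As drawn, from left to right, this step is a Cope elimination. The reactant is an amine oxide: N5 bears a formal positive charge and two methyl groups besides C2, and its oxygen O4 bears a formal negative charge. The right side holds two separate molecules. One is the unsaturated aldehyde `[CH2:6]=[C:2](C)C=O`, in which C6 is a methylene end on C2. The other is the neutral hydroxylamine `C[N:5](C)[OH:4]`, in which O4 carries the former H6. H6 passes from C6 to O4: the H6-O4 bond is new, and the H6-C6 bond is gone. The C2-N5 bond is gone as well, and C6-C2 rises to a double bond. Electronic energies in the gas phase are used throughout; one set of geometries, optimised at B3LYP-D3(BJ)/def2-SVP, serves both levels; by reaction energy is meant the difference between the separate, relaxed molecules of the two sides. The reaction energy of this step is 0.7 kcal/mol at B3LYP-D3(BJ)/def2-SVP, -2.8 kcal/mol at B3LYP-D3(BJ)/def2-TZVP, a shift of -3.5 kcal/mol; the reaction energy's sign turns between the two levels. In this class, with 61 steps counted, shifts run from -4.3 kcal/mol to -2.0 kcal/mol in eight cases of ten, with a median of -3.0 kcal/mol; among those counted, this step lies inside that span. As to a further step of the class, take 3.0 kcal/mol off the value at B3LYP-D3(BJ)/def2-SVP, and the result estimates that step's reaction energy at B3LYP-D3(BJ)/def2-TZVP, allowing 1.3 kcal/mol, that span's farthest reach from its median; the margin is on the shift between the two levels alone, not on how accurate either level is. Worked on this step, 0.7 kcal/mol less 3.0 kcal/mol makes -2.3 kcal/mol; at B3LYP-D3(BJ)/def2-TZVP the calculation gives -2.8 kcal/mol; the difference, 0.5 kcal/mol, is inside the margin.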